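The forecaster could see the structures, the bonds that change, the level and the medium. It could see no number from the calculation. The step as drawn is `O=C1NC(=O)/C(=C\Nc2ccc(CN(C)C)cc2)[c:7]2c1cc[c:4]([cH:8]2)Nc1cccc(c1)C(=O)C.[CH3:9]>>C1(=O)/C([C:7]2[C@H:8]([CH3:9])[C:4](Nc3cc(ccc3)C(=O)C)=CC=C2C(=O)N1)=C\Nc1ccc(CN(C)C)cc1`.

The step is an addition of a small carbon radical to a carbon of a six-membered aromatic ring.

What do the structures show? In the reactant, C8 carries a hydrogen and stands in a six-membered ring between C4 and C7. C4 bears a nitrogen that links it to the acetyl-substituted ring. C7 is bonded to a carbon of the fused ring, and that carbon carries an exocyclic double bond. C9 is the carbon of the methyl radical. C8-C9 forms, and no bond breaks as drawn. In the product, C8 carries both the hydrogen and the methyl group, and C7 is drawn as the radical carbon.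

How high should the barrier be? The forecaster reasoned from methyl addition to bare benzene. It expected the spin in the product to be shared among C7, C4 and the carbon para to C8. It reasoned that the nitrogen on C4 and the groups conjugated with C7 and the para carbon would stabilise that radical, though it was mistaken about the para carbon, which carries only a hydrogen. The forecaster expected this delocalisation to pull the barrier below the benzene value. It also expected dispersion contact with the large ring system to lower the electronic energy of the transition state. The forecaster judged polar effects to be small, since the methyl radical should be nearly neutral.

How long should the new bond be at the transition state? The forecaster reasoned that the addition should be clearly exothermic. It expected an early transition state for that reason. It expected C8-C9 to be long there. It also expected that bond to be slightly longer than in the benzene case, because the driving force should be greater.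

Now the energies. Barriers start from the isolated molecules, as gas-phase electronic energy. OrbMol v2 (a neural network potential) gave both geometries and energies. The calculation finds a 5.5 kcal/mol barrier for the addition at C8. The blind guess of 6.5 kcal/mol for the barrier ended up 1.0 kcal/mol too high. The step as a whole comes with a reaction energy of -20.4 kcal/mol, between the separated, relaxed molecules of the two sides. The path was traced from a single starting conformer.

What happens to the ring bonds on either side of C8? They stand at C7-C8 at 1.40 Å in the path's first minimum and C4-C8 at 1.38 Å in the path's first minimum. Next come C7-C8 at 1.42 Å at the transition state and C4-C8 at 1.41 Å at the transition state. Then come C7-C8 at 1.50 Å at the product end and C4-C8 at 1.50 Å at the path's product end.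

What of the new bond itself? The optimised product side shows a C8-C9 length of 1.55 Å at the path's product end. For the same bond the computation gives a C8-C9 separation of 2.22 Å in the transition state. The guess of 2.32 Å for C8-C9 turned out 0.10 Å too long. The potential approximates ωB97M-V with def2-TZVPD. A shift fitted to DFT on similar steps raised the energy of the separated reactants by four tenths of a kcal/mol.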